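Let us start with what the forecaster had on the board and what it lacked. It had the two drawn reactants, the drawn product, the list of bonds that change, and the level at which the energy was wanted. It had no geometry, no energy and no orbital from the calculation. To fix names: partner A is `[F:7][C:1][F:6]`, which bears C1, F6 and F7, and partner B is `C[C:4]#[C:2]C`, which bears C2 and C4. In the drawing C1 carries two fluorine atoms and nothing else, while C2 and C4 are joined by a triple bond and each bears a methyl group. The product `C[C:4]1=[C:2](C)[C:1]1([F:7])[F:6]` is a three-membered ring. C1-C4 forms, C1-C2 forms, and the triple bond is drawn as a double bond in the ring.

Now the reasoning from those drawings. The forecaster reasoned that the fluorine lone pairs feed the empty orbital on the divalent carbon, so that this carbon should be a stabilised and sluggish partner. It expected a real barrier and not a collapse without one. The forecaster thought that the methyl groups would help the alkyne as a nucleophile, but that a triple bond would be a poorer partner than a double bond. On the geometry, the forecaster pictured a tilted approach in which the empty orbital would aim at one alkyne carbon. It expected the symmetry of the two alkyne carbons to be lost at the transition state, with C1-C2 as the closer contact and C1-C4 as the more distant one. The forecaster argued that a strong release of energy and two still distant contacts should put the transition state early.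

We turn to the optimised saddle point, which has a single imaginary frequency of 379i cm-1. We take the two contacts one at a time, and the geometry shows C1-C4 at 1.96 Å at the transition state. On this contact, the forecast of 2.45 Å for C1-C4 was 0.49 Å too long. For the other side of the ring we find C1-C2 at 2.46 Å. The forecast of 2.05 Å for C1-C2 was 0.41 Å too short. For reference, the finished ring has C1-C4 at 1.45 Å at the product end of the path and C1-C2 at 1.45 Å.

Which way do the electrons go? The frontier orbitals speak to that: the gap from the HOMO of partner B to the LUMO of partner A at B3LYP-D3(BJ)/def2-SVP, 4.4 eV, is smaller than the gap from the HOMO of partner A to the LUMO of partner B at B3LYP-D3(BJ)/def2-SVP, 9.7 eV. A convention is needed at this point: by bond order is meant the Wiberg bond order in the IAO basis, by charge the IAO charge, at B3LYP-D3(BJ)/def2-SVP. At the saddle point itself, partner A has taken up 0.17 e of charge at the transition state.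

How high is the climb? A word on the energies here: energies are given in electronic energy at ωB97M-V/def2-TZVP//B3LYP-D3(BJ)/def2-SVP in the gas phase, unless something else is named, and a barrier is counted from the complex of the two partners. The calculation finds a -47.6 kcal/mol reaction energy in electronic energy between the minima at the two ends of the path at ωB97M-V/def2-TZVP//B3LYP-D3(BJ)/def2-SVP in the gas phase. The climb itself appears as a barrier in electronic energy above the complex of the two partners at ωB97M-V/def2-TZVP//B3LYP-D3(BJ)/def2-SVP in the gas phase that comes to 10.8 kcal/mol. Set against that number, the blind forecast of 12.0 kcal/mol for the barrier in electronic energy above the complex of the two partners at ωB97M-V/def2-TZVP//B3LYP-D3(BJ)/def2-SVP in the gas phase was 1.2 kcal/mol too high, which counts as a hit.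

What remains is where the saddle point stands along the path. In the bond orders, C1-C4 has made 38% of its change in bond order at the transition state, and C1-C2 has made 30% of its change in bond order. Across both contacts, the two forming bonds have made 34% of their change in bond order on average. As to the position, the blind forecast that the transition state would be early holds: this is an early transition state.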